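Two bonds have to be made in `O=C/[CH:5]=[CH:9]/[CH:3]=[CH:7]/COC[CH:8]=[CH2:2]>>O=C[C@H:5]1[CH2:2][C@@H:8]2COC[C@H:7]2[CH:3]=[CH:9]1`: C7-C8 and C5-C2. As drawn, every pair of atoms bonded in the reactant stays bonded in the product. Their bond orders are another matter. C9-C5, C7-C3 and C8-C2 each drop to a single bond, and C3-C9 rises to a double bond. The step drawn here, read from left to right, is an intramolecular Diels-Alder reaction.

The reactant is an open chain. C5 carries the carbonyl group, and the four carbons C5, C9, C3 and C7 run through alternating double and single bonds. C7 is tied through a methylene group, an oxygen and a second methylene group to C8, which holds the terminal double bond to C2. In the product, C7-C8 closes a five-membered ring that contains the oxygen, and C5-C2 closes a six-membered ring of C5, C2, C8, C7, C3 and C9. The two rings share the bond C7-C8.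

The saddle point and the minima on both sides were optimised at B3LYP-D3(BJ)/def2-SVP, and every other level discussed here is a single point on those geometries. At the saddle point the ring fusion is trans, and the carbonyl group on C5 is s-trans. Two matters remain open. What does each of the other levels do to the barrier of this step? And how high is that barrier at each level?

For the energies that follow, the level is B3LYP-D3(BJ)/def2-SVP in the gas phase, the energies are given in electronic energy and a barrier is counted from the reactant at its lowest located minimum, unless something else is named. One of the other levels shares the basis set of the geometry's own level, and it comes first. In electronic energy in the gas phase, the change from B3LYP-D3(BJ)/def2-SVP to ωB97X-D/def2-SVP//B3LYP-D3(BJ)/def2-SVP raises the barrier, counted from the reactant at its lowest located minimum, by 2.6 kcal/mol. The remaining two levels differ from the geometry's own level in functional and in basis set alike. Turning to the first of them, in electronic energy in the gas phase, the change from B3LYP-D3(BJ)/def2-SVP to ωB97M-V/def2-TZVP//B3LYP-D3(BJ)/def2-SVP raises the barrier, counted from the reactant at its lowest located minimum, by 3.8 kcal/mol. Turning to the second, in electronic energy in the gas phase, the change from B3LYP-D3(BJ)/def2-SVP to M06-2X/6-311+G(d,p)//B3LYP-D3(BJ)/def2-SVP raises the barrier, counted from the reactant at its lowest located minimum, by 2.4 kcal/mol.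

Now the barriers themselves, beginning at the geometry's own level. The step has a barrier of 22.9 kcal/mol at B3LYP-D3(BJ)/def2-SVP in the gas phase, in electronic energy, above the reactant at its lowest located minimum. The single points then give a barrier of 25.5 kcal/mol at ωB97X-D/def2-SVP//B3LYP-D3(BJ)/def2-SVP in the gas phase, in electronic energy, above the reactant at its lowest located minimum. Next comes a barrier of 26.7 kcal/mol at ωB97M-V/def2-TZVP//B3LYP-D3(BJ)/def2-SVP in the gas phase, in electronic energy, above the reactant at its lowest located minimum. The third single point gives a barrier of 25.3 kcal/mol at M06-2X/6-311+G(d,p)//B3LYP-D3(BJ)/def2-SVP in the gas phase, in electronic energy, above the reactant at its lowest located minimum.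

The two ends of the step remain, taken in the same order of levels. The calculation has a reaction energy of -26.8 kcal/mol at B3LYP-D3(BJ)/def2-SVP in the gas phase, in electronic energy, between the reactant and the product, each at its lowest located minimum. The single points give a reaction energy of -36.5 kcal/mol at ωB97X-D/def2-SVP//B3LYP-D3(BJ)/def2-SVP in the gas phase, in electronic energy, between the reactant and the product, each at its lowest located minimum. Next comes a reaction energy of -31.8 kcal/mol at ωB97M-V/def2-TZVP//B3LYP-D3(BJ)/def2-SVP in the gas phase, in electronic energy, between the reactant and the product, each at its lowest located minimum. The last entry is a reaction energy of -30.0 kcal/mol at M06-2X/6-311+G(d,p)//B3LYP-D3(BJ)/def2-SVP in the gas phase, in electronic energy, between the reactant and the product, each at its lowest located minimum.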